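`O=C[c:2]1[cH:10][cH:5][cH:9][c:11]([O:7][CH2:8][CH:4]=[CH2:1])[cH:12]1`

The forecaster pictured the step as an allyl group moving from the ether oxygen O7 to the neighbouring ring carbon C12. The reactant is `C=CCOc1cccc(C=O)c1` and the product is `C=CC[C@@H]1C(=O)C=CC=C1C=O`; with labels the step reads `O=C[c:2]1[cH:10][cH:5][cH:9][c:11]([O:7][CH2:8][CH:4]=[CH2:1])[cH:12]1>>O=C[C:2]1=[CH:10][CH:5]=[CH:9][C:11](=[O:7])[C@H:12]1[CH2:1][CH:4]=[CH2:8]`. As drawn, O7-C8 breaks and C12-C1 forms. In the same step C11-O7 rises to a double bond and C8-C4 rises to a double bond, whereas C4-C1 drops to a single bond. The six atoms C12, C11, O7, C8, C4 and C1 form the ring of the transition state, which has the chair shape. The formyl group stands on C2, the ring carbon next to C12.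

The forecaster reasoned that the new carbonyl group at C11 would be paid for with the stabilisation of the benzene ring. It thought that the formyl group would draw electron density away from C12 and would give the new bond no help. The barrier was expected to stand somewhat above that of the parent ether without a formyl group. The forecaster pictured a transition state in which both partial bonds would be long, and it thought that the breaking carbon-oxygen bond would be the shorter of the two. In bond order the saddle point was expected to be central.

The geometry comes before the energies. The optimised saddle point has a C12-C1 distance of 2.18 Å at the transition state, against a C12-C1 distance of 1.57 Å at the product end of the path. For the new carbon-carbon bond, the blind forecast of 2.28 Å for C12-C1 at the transition state came out 0.10 Å too long, which counts as a hit. At the ether linkage the calculation finds an O7-C8 distance of 2.10 Å, set beside an O7-C8 distance of 1.42 Å at the reactant end of the path. The blind forecast of 2.18 Å for O7-C8 at the transition state came out 0.08 Å too long, which counts as a hit.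

How far have the two bonds come at that point? A convention is needed here: the bond orders are of Wiberg's kind, in the IAO basis and the charges are IAO charges, at B3LYP-D3(BJ)/def2-SVP. The saddle point shows C12-C1 with a bond order of 0.37 at the transition state and O7-C8 with a bond order of 0.31. Within the rest of the six-membered array stand C11-O7 with a bond order of 1.44, C8-C4 with a bond order of 1.50 and C4-C1 with a bond order of 1.43. Expressed as progress, C12-C1 stands at 40% of its change in bond order, and O7-C8 stands at 68% of its change in bond order. The same analysis yields a synchronicity of 0.74 at the transition state. On average the two forming and breaking bonds stand at 54% of their change in bond order at the transition state. On the position of the saddle point along the change, the blind forecast that the transition state would be central holds: the saddle point is central.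

The oxygen atom carries a charge of -0.33 e on O7 at the reactant end of the path and a charge of -0.44 e on O7 at the transition state.

The energies remain. Their convention: the level is ωB97M-V/def2-TZVP//B3LYP-D3(BJ)/def2-SVP in the gas phase and the energies are given in free energy (low modes after Grimme, 1 atm), unless something else is named; a barrier is counted from the reactant at its lowest located minimum. The two sides of the step are separated by a reaction energy of 8.4 kcal/mol in free energy (low modes after Grimme, 1 atm) between the separate, relaxed molecules of the two sides at ωB97M-V/def2-TZVP//B3LYP-D3(BJ)/def2-SVP in the gas phase. In a continuum of acetonitrile, going from the gas phase to the SMD (solvation model based on density) continuum model of acetonitrile at B3LYP-D3(BJ)/def2-SVP, in electronic energy, lowers the barrier, counted from the reactant at its lowest located minimum, by 1.1 kcal/mol. The choice of functional was also examined on the fixed geometries, where one alternative yields a 38.3 kcal/mol barrier in free energy (low modes after Grimme, 1 atm) above the reactant at its lowest located minimum at ωB97X-D/def2-TZVP//B3LYP-D3(BJ)/def2-SVP in the gas phase. The height of the saddle point comes out as a 38.2 kcal/mol barrier in free energy (low modes after Grimme, 1 atm) above the reactant at its lowest located minimum at ωB97M-V/def2-TZVP//B3LYP-D3(BJ)/def2-SVP in the gas phase. As to that height, the blind forecast of 33.0 kcal/mol for the barrier in free energy (low modes after Grimme, 1 atm) above the reactant at its lowest located minimum at ωB97M-V/def2-TZVP//B3LYP-D3(BJ)/def2-SVP in the gas phase came out 5.2 kcal/mol too low.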